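The bonds that have to be made, and those that lose order, are named by the atom labels of the reaction as drawn: `c1ccc([N-:7][N+:1]#[CH:5])cc1.C[CH:3]=[O:6]>>C[C@@H:3]1[N:7](c2ccccc2)[N:1]=[CH:5][O:6]1`. The step drawn here, read from left to right, is a 1,3-dipolar cycloaddition of a nitrile imine to a carbonyl group. Two bonds form, C5-O6 and N7-C3. C5-N1 drops to a double bond, and O6-C3 drops to a single bond. N1-N7 is drawn single on both sides of the arrow. The nitrile imine `[CH:5]#[N+:1][N-:7]c1ccccc1` supplies a chain of three atoms, C5, N1 and N7. C5 bears one hydrogen and is joined to N1 by a triple bond. N1 carries the formal positive charge and N7 the formal negative charge. N7 is bonded to N1 and to a phenyl ring, and none of the bonds of that ring stands among those that change. The other partner, acetaldehyde `C[CH:3]=[O:6]`, supplies its carbonyl group: C3 bears a methyl group and one hydrogen and is double-bonded to O6. The two new bonds join the ends of the chain to the two atoms of this carbonyl group: the carbon end, C5, is bonded to O6, and the nitrogen end, N7, is bonded to C3. At the saddle point the reacting atoms C5, N1, N7, C3 and O6 form a ring of five atoms. The product `C[C@H:3]1[O:6][CH:5]=[N:1][N:7]1c1ccccc1` holds a new ring closed by C5-O6 and N7-C3, and no formal charge remains. In it C3 bears the methyl group, one hydrogen, O6 and N7, and is drawn as one configuration of a stereocentre. C5 keeps its hydrogen, and N7 keeps its phenyl ring. Counted from the separated molecules: electronic energies, gas phase, geometries from B3LYP-D3(BJ)/def2-SVP throughout. 3.7 kcal/mol at B3LYP-D3(BJ)/def2-SVP, 6.2 kcal/mol at B3LYP-D3(BJ)/def2-TZVP: this step's barrier moves by +2.5 kcal/mol between the two. In its class, 39 steps computed alike, the same change comes to +2.9 kcal/mol in the median and to between +2.4 kcal/mol and +4.7 kcal/mol in eight of ten: this step lies inside that span. What to allow for on a next step of this class computed alike: 1.8 kcal/mol around the barrier at B3LYP-D3(BJ)/def2-SVP with the class's median added, as in eight of ten or more of these steps. This step's own sum, 6.6 kcal/mol, misses its barrier at B3LYP-D3(BJ)/def2-TZVP by 0.4 kcal/mol: within the allowance; with nothing added the two barriers lie 2.5 kcal/mol apart; this step is one of the 39 steps counted.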